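`c1(Br)c(/C=N/c2ccc3c(c2)cc[nH]3)[c:3](c(OCC)cc1Br)[O-:2].[CH2:8](C=C)[Br:9]`

The forecaster thought of O2 in `c1(Br)c(/C=N/c2ccc3c(c2)cc[nH]3)[c:3](c(OCC)cc1Br)[O-:2].[CH2:8](C=C)[Br:9]>>[c:3]1(c(OCC)cc(Br)c(Br)c1/C=N/c1ccc2[nH]ccc2c1)[O:2][CH2:8]C=C.[Br-:9]` as a much weakened nucleophile. The step is an SN2 attack on an alkyl halide by an aryloxide. In the substrate the negative charge is drawn on O2, which is bonded to the ring carbon C3. C3 stands between a ring carbon with the ethoxy group and a ring carbon with the imine, and two further ring carbons carry bromine atoms. In the allyl bromide C8 carries Br9 and a vinyl group. O2-C8 forms and C8-Br9 breaks, which leaves bromide as an ion beside the neutral product.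

The forecaster reasoned that the charge on O2 would spread into the ring and onto the imine. The ring bromines and the aryl imine system should stabilise it further. The ethoxy group should donate little to this oxygen. Such an anion was expected to raise the barrier relative to a simple alkoxide. The vinyl group should partly offset this by overlapping with the breaking and forming bonds. Bromide was expected to be a good leaving group at a primary, unhindered carbon. The loss of soft modes on tightening should add to the barrier in free energy. The forecaster pictured a stretched C8-Br9 at the saddle. O2-C8 should be longer there than a finished ether bond.

Energies and structures were produced by OrbMol v2, which is a neural network potential. Gas-phase free energy (298 K, 1 atm, Grimme's treatment of low modes) is meant, measured from the complex of the two partners, save where noted. For the height of the climb, the computation gives a 14.3 kcal/mol barrier. The blind guess of 12.0 kcal/mol for the barrier turned out 2.3 kcal/mol too low. One starting conformer underlies the barrier.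

Wiberg bond orders and charges are from GFN2-xTB. The transition state carries a bond order of 0.26 for O2-C8 in the transition state and a bond order of 0.48 for C8-Br9, beside a bond order of 1.36 for C3-O2. The product has an O2-C8 distance of 1.46 Å at the end of the path, and the saddle point has an O2-C8 separation of 2.07 Å at the saddle. The forecast of 2.02 Å for O2-C8 ended up 0.05 Å too short. The reactant has a C8-Br9 length of 1.98 Å at the path's reactant end, and the saddle point has a C8-Br9 length of 2.48 Å at the saddle. The forecast of 2.30 Å for C8-Br9 lay 0.18 Å too short. The potential mimics ωB97M-V/def2-TZVPD.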